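Let us start with what stands on the board. The step as drawn is `CC[C:2](=[O:8])/[CH:3]=[CH:9]\[O:6][SiH:7](C)C>>CC/[C:2]([O:8][SiH:7](C)C)=[CH:3]/[CH:9]=[O:6]`. On the left, Si7 carries two methyl groups and a hydrogen and is bonded to O6. O6 sits on C9, C9 is double-bonded to C3, and C3 is joined to C2. C2 holds the ethyl group and the carbonyl oxygen O8. So the silicon stands at one end of a chain of atoms, with O8 at the other end. On the right, O8-Si7 forms and O6-Si7 breaks. Along the chain, C2-C3 rises to a double bond, C9-O6 rises to a double bond, O8-C2 drops to a single bond and C3-C9 drops to a single bond.

As drawn, from left to right, this step is a 1,5-shift of a silyl group between the two oxygens of a silyl enol ether of a 1,3-dicarbonyl compound.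

How high is the saddle point between these two ends? And when we say "the barrier", which number do we mean? We need one convention on the board: here the level is ωB97M-V/def2-TZVP//B3LYP-D3(BJ)/def2-SVP in the gas phase, energies are told in electronic energy and a barrier is measured from the minimum at the reactant end of the path, save where something else is named. The calculation finds a barrier of 8.5 kcal/mol above the minimum at the reactant end of the path, in electronic energy at ωB97M-V/def2-TZVP//B3LYP-D3(BJ)/def2-SVP in the gas phase.

What happens to that number once the vibrations are counted? With zero-point energy in, we write down a barrier of 8.7 kcal/mol above the minimum at the reactant end of the path, in electronic energy with zero-point energy at ωB97M-V/def2-TZVP//B3LYP-D3(BJ)/def2-SVP in the gas phase. Enthalpy brings us to a barrier of 8.0 kcal/mol above the minimum at the reactant end of the path, in enthalpy at ωB97M-V/def2-TZVP//B3LYP-D3(BJ)/def2-SVP in the gas phase. For free energy we note a barrier of 10.0 kcal/mol above the minimum at the reactant end of the path, in free energy (harmonic, 1 atm) at ωB97M-V/def2-TZVP//B3LYP-D3(BJ)/def2-SVP in the gas phase. The treatment of low modes after Grimme gives each vibration an entropy between that of a harmonic oscillator and that of a free rotor, closer to the rotor the softer the vibration, while zero-point energy and enthalpy stay harmonic. With that treatment we have a barrier of 9.7 kcal/mol above the minimum at the reactant end of the path, in free energy (low modes after Grimme, 1 atm) at ωB97M-V/def2-TZVP//B3LYP-D3(BJ)/def2-SVP in the gas phase. The other standard state brings a barrier of 10.0 kcal/mol above the minimum at the reactant end of the path, in free energy (harmonic, 1 M) at ωB97M-V/def2-TZVP//B3LYP-D3(BJ)/def2-SVP in the gas phase. Its counterpart with the treated low modes is a barrier of 9.7 kcal/mol above the minimum at the reactant end of the path, in free energy (low modes after Grimme, 1 M) at ωB97M-V/def2-TZVP//B3LYP-D3(BJ)/def2-SVP in the gas phase.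

Now we hold the geometries still and ask what other levels give. On the geometries optimised at B3LYP-D3(BJ)/def2-SVP, the saddle point's and those of the minima on both sides, the barrier in electronic energy above the minimum at the reactant end of the path in the gas phase comes to 8.5 kcal/mol at B3LYP-D3(BJ)/def2-SVP, 9.3 kcal/mol at B3LYP-D3(BJ)/def2-TZVP, 7.0 kcal/mol at PBE0-D3(BJ)/def2-SVP, 7.7 kcal/mol at PBE0-D3(BJ)/def2-TZVP and 8.5 kcal/mol at ωB97M-V/def2-TZVP. Let us set each entry against the geometry's own level. For the triple-zeta basis, going from B3LYP-D3(BJ)/def2-SVP to B3LYP-D3(BJ)/def2-TZVP//B3LYP-D3(BJ)/def2-SVP, in electronic energy in the gas phase, moves the barrier, counted from the minimum at the reactant end of the path, by 0.8 kcal/mol: the two values count as about the same. Next on the board, going from B3LYP-D3(BJ)/def2-SVP to PBE0-D3(BJ)/def2-SVP//B3LYP-D3(BJ)/def2-SVP, in electronic energy in the gas phase, lowers the barrier, counted from the minimum at the reactant end of the path, by 1.5 kcal/mol. The last entry reads across in the same way: going from B3LYP-D3(BJ)/def2-SVP to PBE0-D3(BJ)/def2-TZVP//B3LYP-D3(BJ)/def2-SVP, in electronic energy in the gas phase, moves the barrier, counted from the minimum at the reactant end of the path, by 0.8 kcal/mol: the two values count as about the same.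

Where does the step lead? The path ends with a 0.5 kcal/mol reaction energy between the minima at the two ends of the path, in electronic energy at B3LYP-D3(BJ)/def2-SVP in the gas phase. Our home level has a 0.9 kcal/mol reaction energy between the minima at the two ends of the path, in electronic energy at ωB97M-V/def2-TZVP//B3LYP-D3(BJ)/def2-SVP in the gas phase.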